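Start with what is drawn: `CC(C(C)C)=[C:1]=[O:2].CO[C:3](C)=[C:8]=O>>CO[C@@:3]1(C)/[C:1](=C(/C)C(C)C)[O:2][C:8]1=O`. On the left-hand ketene, C1 carries O2 and sits next to a carbon with a methyl group and an isopropyl group. On the right-hand ketene, C3 itself carries a methoxy group and a methyl group, and it is double-bonded to C8, which has its own oxygen. Two bonds form, C3-C1 and C8-O2. C3-C8 drops to a single bond, and C1-O2 drops to a single bond. C1 keeps its double bond to the carbon with the methyl and isopropyl groups, and C8 keeps its oxygen as a carbonyl. The drawn product holds a four-membered ring of three carbons and one oxygen. As drawn, from left to right, this step is a [2+2] cycloaddition of two ketenes to a 4-alkylidene beta-lactone (the diketene type).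

Anyone planning this coupling has two questions. How high is the climb to the saddle point? And what happens to that height when the kind of energy changes?

To keep the figures straight, unless something else is named, an energy here is an electronic energy at ωB97M-V/def2-TZVP on geometries from B3LYP-D3(BJ)/def2-SVP in the gas phase, and a barrier is counted from the separated molecules. The calculation places the step at a barrier of 16.6 kcal/mol in electronic energy above the separated molecules at ωB97M-V/def2-TZVP//B3LYP-D3(BJ)/def2-SVP in the gas phase.

Zero-point energy is the next kind on the list. With it, the step stands at a barrier of 17.7 kcal/mol in electronic energy with zero-point energy above the separated molecules at ωB97M-V/def2-TZVP//B3LYP-D3(BJ)/def2-SVP in the gas phase. The enthalpy of activation is the heat taken up at constant pressure in going from the reactants to the transition state. Here the climb comes to a barrier of 17.1 kcal/mol in enthalpy above the separated molecules at ωB97M-V/def2-TZVP//B3LYP-D3(BJ)/def2-SVP in the gas phase. Free energy is the next stop. The computed climb is a barrier of 31.5 kcal/mol in free energy (harmonic, 1 atm) above the separated molecules at ωB97M-V/def2-TZVP//B3LYP-D3(BJ)/def2-SVP in the gas phase. Low vibrational modes can be handled a second way. Handled so, the step sits at a barrier of 31.9 kcal/mol in free energy (low modes after Grimme, 1 atm) above the separated molecules at ωB97M-V/def2-TZVP//B3LYP-D3(BJ)/def2-SVP in the gas phase. The last choice is the standard state, and it applies to both treatments of the low modes. For the harmonic modes, the figure becomes a barrier of 29.6 kcal/mol in free energy (harmonic, 1 M) above the separated molecules at ωB97M-V/def2-TZVP//B3LYP-D3(BJ)/def2-SVP in the gas phase. For the second treatment, it is a barrier of 30.0 kcal/mol in free energy (low modes after Grimme, 1 M) above the separated molecules at ωB97M-V/def2-TZVP//B3LYP-D3(BJ)/def2-SVP in the gas phase.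

Where does the step lead? The calculation finds a reaction energy in electronic energy between the minima at the two ends of the path at ωB97M-V/def2-TZVP//B3LYP-D3(BJ)/def2-SVP in the gas phase that comes to -41.2 kcal/mol. Beside it stands a reaction energy in electronic energy between the minima at the two ends of the path at B3LYP-D3(BJ)/def2-SVP in the gas phase that comes to -37.0 kcal/mol.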